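`CC[N+:7](=[CH2:5])[O-:1].CCOC[C:9]#[CH:3]`

The bonds to be made run from C5 and O1 of `CC[N+:7](=[CH2:5])[O-:1]` to C9 and C3 of `CCOC[C:9]#[CH:3]`, and no bond is drawn as breaking. In the first molecule C5 is a methylene end, doubly bonded to N7. O1 is singly bonded to N7 and carries the formal negative charge, while N7 carries the formal positive charge and an ethyl group. In the second molecule C9 and C3 are joined by a triple bond. C9 carries the ethoxymethyl group and C3 carries one hydrogen atom. The two ends of the triple bond are different, and two pairings exist.

On the substituted carbon at carbon path, `CC[N+:7](=[CH2:5])[O-:1].CCOC[C:9]#[CH:3]>>CCOC[C:9]1=[CH:3][O:1][N:7](CC)[CH2:5]1`, C5-C9 and O1-C3 form, giving `CCOCC1=CON(CC)C1`. On the substituted carbon at oxygen path, `CC[N+:7](=[CH2:5])[O-:1].CCOC[C:9]#[CH:3]>>CCOC[C:9]1=[CH:3][CH2:5][N:7](CC)[O:1]1`, C5-C3 and O1-C9 form, giving `CCOC[C:9]1=[CH:3][CH2:5][N:7](CC)[O:1]1`. Each product holds a ring of five atoms. In the product of the first pairing the ring runs C9, C3, O1, N7, C5 and back to C9. In the product of the second it runs C9, C3, C5, N7, O1 and back to C9. C5-N7 drops to a single bond in both products, and C9-C3 is drawn as a double bond in both. N7 and O1 stay bonded to each other and carry no formal charge in either ring.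

How far have the new bonds come at each transition state? How high is each barrier, and does one pairing stand apart from the other? What differs between the two saddle points? At each transition state the reacting atoms form a ring of five atoms. Two measures serve from here on: the charges are IAO charges and the bond orders are of Wiberg's kind, in the IAO basis, at B3LYP-D3(BJ)/def2-SVP.

Take the pairing of C5 with C9 and O1 with C3. C5-C9 stands at 33% of its change in bond order at the transition state of the substituted carbon at carbon path, and O1-C3 stands at 29% of its change in bond order. As for these two bonds, at the transition state of the substituted carbon at carbon path, C5-C9 and O1-C3 are about equally far along. The other pairing joins C5 to C3 and O1 to C9. C5-C3 stands at 37% of its change in bond order at the transition state of the substituted carbon at oxygen path, and O1-C9 stands at 26% of its change in bond order. As for the place of the saddle points, the transition state is early in both paths.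

Now the height of the two saddle points. What follows is electronic energy at ωB97M-V/def2-TZVP on geometries from B3LYP-D3(BJ)/def2-SVP in the gas phase, with each barrier counted from the separated molecules, wherever nothing else is named. Both paths start from the same pair of molecules. The computed barriers can stand side by side: the barrier in electronic energy above the separated molecules at ωB97M-V/def2-TZVP//B3LYP-D3(BJ)/def2-SVP in the gas phase on the substituted carbon at carbon path, 11.8 kcal/mol, and that on the substituted carbon at oxygen path, 12.5 kcal/mol, are about the same. As a single figure, the barrier in electronic energy above the separated molecules at ωB97M-V/def2-TZVP//B3LYP-D3(BJ)/def2-SVP in the gas phase of the substituted carbon at oxygen path and that of the substituted carbon at carbon path lie 0.7 kcal/mol apart, which counts as about the same. On the question of the pairing, the substituted carbon at carbon path and the substituted carbon at oxygen path lie too close to name a winner.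

What tells the two transition states apart? Start with the two atoms that bond to the triple bond: the two paths are about the same in the charge on C5 and the charge on O1, all at the transition state. The carbons of the triple bond are the atoms that change partner between the paths. The optimised structure of the one path shows C9 with a charge of -0.12 e at the transition state of the substituted carbon at carbon path and C3 with a charge of -0.16 e. That of the other path shows C3 with a charge of -0.27 e at the transition state of the substituted carbon at oxygen path and C9 with a charge of 0.01 e.

What of the two ring products? The reaction energy in electronic energy between the separate, relaxed molecules of the two sides at ωB97M-V/def2-TZVP//B3LYP-D3(BJ)/def2-SVP in the gas phase on the substituted carbon at carbon path, -51.4 kcal/mol, and that on the substituted carbon at oxygen path, -51.3 kcal/mol, are about the same. A second pair of barrier values remains: the barrier in electronic energy above the separated molecules at B3LYP-D3(BJ)/def2-SVP in the gas phase on the substituted carbon at carbon path, 6.6 kcal/mol, and that on the substituted carbon at oxygen path, 7.0 kcal/mol, are about the same.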